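What can be read off the drawing before any number is asked for? The reactant `COC(OC)/[CH:4]=[CH:2]/[CH2:6][O:8][C:7]#[N:3]` carries a cyanate group: O8 is bonded to the methylene carbon C6 on one side and to C7 on the other, and C7 is triply bonded to N3. C6 is attached to C2, and C2 is doubly bonded to C4. On C4 sits a carbon that bears two methoxy groups. The product `COC(OC)[C@@H:4]([CH:2]=[CH2:6])[N:3]=[C:7]=[O:8]` has N3 on C4 and a vinyl group made of C2 and C6.

Which bonds have to change for that? N3-C4 forms. O8-C6 breaks. C7-O8 rises to a double bond, and C6-C2 rises to a double bond as well. N3-C7 drops to a double bond, and C2-C4 drops to a single bond. N3, C7, O8, C6, C2 and C4 are the reacting atoms, and at the transition state they make up a ring of six atoms.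

What would somebody expect who had only these structures? The forecaster reasoned that the cyanate is a high-energy arrangement next to the isocyanate, so that the driving force should be large. It reasoned that a transition state of such a step should look like the reactant, and it guessed an early one. The forecaster thought that the allylic carbon framework could carry some positive charge and that the cyanate fragment could tolerate some negative charge. The breaking of the bond at oxygen was therefore expected to run ahead of the making of the bond at nitrogen. The forecaster pictured a single passage through one transition state, and no intermediate was expected. It also guessed a value for the barrier.

Before any bond is followed, one thing has to be settled, namely what the bond figures mean: charges are IAO charges and bond orders are Wiberg bond orders in the IAO basis. A second thing is the convention of the energies: energies are given in electronic energy at B3LYP-D3(BJ)/def2-SVP in the gas phase, unless something else is named, and a barrier is counted from the minimum at the reactant end of the path.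

Now the walk from the reactant end. What do the oxygen end and the nitrogen end of the ring look like on the climb? In the calculation, at 25% of the stretch of the path in which the bonds change the electronic energy at B3LYP-D3(BJ)/def2-SVP in the gas phase is 13.5 kcal/mol above the minimum at the reactant end of the path, with N3-C4 at 2.51 Å (bond order 0.12), O8-C6 at 1.91 Å (0.46).

Where is the top? The computed path has the transition state comes at 34% of the stretch of the path in which the bonds change. On the position, the blind forecast that the transition state would be early holds: judged by how far the bond changes have come, the transition state is early.

How high is that top? The path's own level yields a barrier in electronic energy above the minimum at the reactant end of the path at B3LYP-D3(BJ)/def2-SVP in the gas phase that comes to 14.2 kcal/mol. A single-point energy on the same geometries gives a barrier in electronic energy above the minimum at the reactant end of the path at ωB97M-V/def2-TZVP//B3LYP-D3(BJ)/def2-SVP in the gas phase that comes to 18.8 kcal/mol. The blind forecast of 22.0 kcal/mol for the barrier in electronic energy above the minimum at the reactant end of the path at B3LYP-D3(BJ)/def2-SVP in the gas phase came out 7.8 kcal/mol too high.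

What is there to see beyond the top? The two contacts at C6 and C4 are again the thing to look at, and at 50% of the stretch of the path in which the bonds change the electronic energy at B3LYP-D3(BJ)/def2-SVP in the gas phase is 12.0 kcal/mol above the minimum at the reactant end of the path, with N3-C4 at 2.21 Å (bond order 0.34), O8-C6 at 2.26 Å (0.18).

Do the two bonds change one after the other? O8-C6 is half changed at 27% of the stretch of the path in which the bonds change, and N3-C4 is half changed at 63% of that stretch. As for the sequence, the blind forecast that O8-C6 would change before N3-C4 along the path holds: along the path O8-C6 changes before N3-C4.

One question is left, whether the path pauses anywhere between its two ends. The forecast that the path would run in one stage holds: the path runs in one stage.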